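The forecaster in this case could see the drawn structures and the list of bonds that change, and it could see none of the calculation's numbers. The reaction before it was `c1([nH]c(c(cn1[C@@H](NC([C@H](C)N)=O)[C:3](=O)[O-:1])F)=O)=O.C[CH2:7][Br:6]>>N(C(=O)[C@H](C)N)[C@H](n1c([nH]c(=O)c(c1)F)=O)[C:3]([O:1][CH2:7]C)=O.[Br-:6]`. On the left stands an anion whose carboxylate group holds O1 on C3, beside the neutral bromoethane, in which C7 bears Br6 and one methyl group. The substrate also holds an amide group and a six-membered ring with one fluorine. Between the two sides, O1-C7 forms and C7-Br6 breaks. The products are an ethyl ester and bromide. The drawing shows a substitution of halide by a carboxylate.

The forecaster thought the charge of the carboxylate would be spread over two oxygens. It reasoned that the neighbouring ring and the amide group would reduce the basicity further. The forecaster argued that the methyl group on the attacked carbon should add to the barrier, compared with a methyl halide. On the electronic surface, the saddle point should lie above the separate molecules. The forecaster reasoned that bringing two molecules together at standard state should cost free energy on top of that. The forecaster judged that these costs would give one figure for the barrier. The forecaster expected the carbon-bromine bond to be stretched at the transition state, and it expected the forming carbon-oxygen bond to be long there. It committed to one length for each of the two bonds.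

OrbMol v2 (a neural network potential) produced both geometries and energies. Energies are gas-phase free energy (298 K and 1 atm, Grimme's treatment of low modes), measured from the separate molecules, where nothing else is named. The calculation finds a barrier of 20.8 kcal/mol. The blind guess of 21.0 kcal/mol for the barrier ended up 0.2 kcal/mol too high. The step as a whole carries a reaction energy of 9.4 kcal/mol, between the separate, relaxed molecules of both sides. The path began from one initial conformer.

Wiberg bond orders and charges were taken from GFN2-xTB. The bonds at the reacting centre show a bond order of 0.30 for O1-C7 at the saddle point, a bond order of 0.52 for C7-Br6 and a bond order of 1.43 for C3-O1. As to charge, the substrate has given up charge at the transition state, and the bromoethane has taken up charge at the transition state.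

For the bond to bromine, the optimised structures have a C7-Br6 distance of 1.98 Å in the path's first minimum and C7-Br6 at 2.50 Å at the transition state. The guess of 2.38 Å for C7-Br6 ended up 0.12 Å too short. The new ester bond appears as O1-C7 at 1.48 Å at the product end and O1-C7 at 2.00 Å at the transition state. The guess of 2.03 Å for O1-C7 was 0.03 Å too long. The potential stands in for ωB97M-V/def2-TZVPD. The uphill reaction energy belongs to the gas phase, where nothing solvates the small halide ion; in a polar solvent such an alkylation as a rule runs downhill.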